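Student: Take the step `CO[B:3](OC)[CH2:6]/[CH:5]=[CH:4]\C.FC(F)[CH:1]=[O:9]>>CO[B:3](OC)[O:9][C@H:1](C(F)F)[C@H:4](C)[CH:5]=[CH2:6]`. The step drawn here, read from left to right, is an allylboration of an aldehyde. Which bonds have to be made and broken here, and what sits at each reacting atom?

Tutor: The bonds to make are C4-C1 and B3-O9, and the bond to break is C6-B3. Two molecules enter. One is `CO[B:3](OC)[CH2:6]/[CH:5]=[CH:4]\C`, a boronic ester: B3 carries two methoxy groups and the methylene carbon C6, C6 is joined to C5, and C5 is double-bonded to C4, which bears a methyl group and a hydrogen. The methyl group and C6 stand cis on that double bond as drawn. The other is `FC(F)[CH:1]=[O:9]`, difluoroacetaldehyde: its carbonyl carbon C1 carries a hydrogen and a difluoromethyl group and is double-bonded to O9. C4-C5 drops to a single bond, C5-C6 rises to a double bond, and O9-C1 drops to a single bond. At the saddle point the reacting atoms form a ring of six atoms, a boat. In the product `CO[B:3](OC)[O:9][C@H:1](C(F)F)[C@H:4](C)[CH:5]=[CH2:6]`, B3 is bound to O9, and C1 and C4 are adjacent stereocentres: C1 bears O9 and the difluoromethyl group, C4 the methyl group and a vinyl group made of C5 and C6.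

Barriers are told in electronic energy, at B3LYP-D3(BJ)/def2-SVP; each barrier stands above the separated molecules; nothing was optimised in a solvent model: the gas-phase geometries are kept, and the energy in such a model is computed on them as they are. For this step the calculation gives a barrier of 2.8 kcal/mol in the gas phase and of 3.5 kcal/mol in a conductor-like polarizable continuum model of toluene: a change of +0.7 kcal/mol. Taking the 56 counted steps of the class together, the barrier shifts by a median of +0.7 kcal/mol, in eight of ten steps by +0.4 kcal/mol to +1.3 kcal/mol; this step, itself counted, lies within that span. When a further step of the class is taken up, the barrier in the gas phase plus 0.7 kcal/mol serves as the estimate of the one in the conductor-like model of toluene, the margin being 0.6 kcal/mol, the span's greatest distance from the median; such a margin leaves the continuum model's own error aside; with 0.6 kcal/mol of margin on 0.7 kcal/mol, eight cases of ten share the sign of the shift, while its size runs from +0.4 kcal/mol to +1.3 kcal/mol. Put to this step, the rule gives 2.8 kcal/mol plus 0.7 kcal/mol, or 3.5 kcal/mol: to the tenth the barrier computed in the conductor-like model of toluene; had nothing been added, 0.7 kcal/mol would lie between the two. On the same geometries the more reliable ωB97M-V/def2-TZVP gives this step a gas-phase barrier of 10.8 kcal/mol.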